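`N#C[c:3]1[cH:8][cH:2]o[cH:6]1.C=C[CH:9]=[O:5]`

Which of the bonds C6-C9, C2-O5, C3-C8, C6-C3, C8-C2 and C9-O5 are made and which are broken in `N#C[c:3]1[cH:8][cH:2]o[cH:6]1.C=C[CH:9]=[O:5]>>C=C[C@H:9]1[C@@H:6]2O[C@@H:2]([CH:8]=[C:3]2C#N)[O:5]1`, and how high is the barrier of the step?

As drawn, from left to right, this step is a hetero-Diels-Alder reaction of a diene with a heterodienophile.

The bonds to make are C6-C9 and C2-O5, and no bond breaks outright; the other four keep their atoms joined and change order. The diene `N#C[c:3]1[cH:8][cH:2]o[cH:6]1` is a five-membered furan ring: the ring oxygen is bonded to C6 and C2, C6 to C3, C3 to C8, and C8 to C2. As drawn, its two ring double bonds are C6-C3 and C8-C2, with the single bond C3-C8 between them, so C6 and C2 are the two ends of the diene, and both stand next to the ring oxygen. C3 bears the cyano group; C6, C8 and C2 each bear one hydrogen. The heterodienophile `C=C[CH:9]=[O:5]` is propenal: its carbon-oxygen double bond is C9-O5, and C9 bears one hydrogen and a vinyl group. C9-O5 drops to a single bond. C6-C3 and C8-C2 each drop to a single bond, and C3-C8 rises to a double bond. The product `C=C[C@@H:9]1[O:5][C@@H:2]2[CH:8]=[C:3](C#N)[C@H:6]1O2` holds a new six-membered ring of C6, C9, O5, C2, C8 and C3, bridged across C6 and C2 by the ring oxygen of the furan; C3 now carries the cyano group on the new double bond, and C9 carries the vinyl group next to O5. In the calculation, the saddle point has the reacting atoms in a ring of six atoms, endo.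

Barriers from the separated molecules, in electronic energy, in the gas phase, on geometries optimised at B3LYP-D3(BJ)/def2-SVP. This step's barrier is 26.5 kcal/mol at B3LYP-D3(BJ)/def2-SVP and 29.7 kcal/mol at B3LYP-D3(BJ)/def2-TZVP: it moves by +3.2 kcal/mol. The class's own record, 638 steps computed alike: a median move of +3.9 kcal/mol, eight of ten from +3.0 kcal/mol to +4.9 kcal/mol: this step lies inside that span. A next step of this class computed alike: its barrier at B3LYP-D3(BJ)/def2-SVP plus the class's median, give or take 1.0 kcal/mol, is what to expect at B3LYP-D3(BJ)/def2-TZVP: it held in eight of ten or more of these steps. Held against this step: the sum, 30.4 kcal/mol, lies 0.7 kcal/mol from the barrier at B3LYP-D3(BJ)/def2-TZVP, 29.7 kcal/mol: inside the allowance.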